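`C[N:9]1[C:3](=[O:7])[C:8](=O)[C:5](Cl)=[C:2]1c1c(F)c(F)c(F)c(F)c1F>>C/[N:9]=[C:2](\c1c(F)c(F)c(F)c(F)c1F)[C:5](Cl)=[C:8]=O.[C-:3]#[O+:7]`

`C[N:9]1[C:3](=[O:7])[C:8](=O)[C:5](Cl)=[C:2]1c1ccccc1Cl>>C/[N:9]=[C:2](\c1ccccc1Cl)[C:5](Cl)=[C:8]=O.[C-:3]#[O+:7]`

The pair shown is made of two reactions of a single class: from left to right as drawn, a loss of carbon monoxide from a pyrrole-2,3-dione to an imidoylketene each time.

The pentafluorophenyl member and the 2-chlorophenyl member share one reacting core: on the left-hand side of each stands a single molecule with a five-membered ring of N9, C3, C8, C5 and C2. N9 carries a methyl group, C3 and C8 are adjacent carbonyl carbons, with O7 on C3, C5 carries a chlorine atom, and C5 is double-bonded to C2. On the right-hand side of each stand two molecules: an open chain running from the methyl-bearing N9 through C2 and C5 to C8, and carbon monoxide, made up of C3 and O7.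

Two bonds break, N9-C3 and C3-C8, and the ring is open. No bond joins two atoms on the right-hand side that are unjoined on the left-hand side. N9-C2 rises to a double bond. C8-C5 rises to a double bond. C5-C2 drops to a single bond. C3-O7, double on the left-hand side, is drawn triple on the right-hand side.

The changed group is the aryl ring on C2: five fluorine atoms on the ring in the pentafluorophenyl member, one chlorine atom on the ring carbon adjacent to the point of attachment in the 2-chlorophenyl member. On both sides of each reaction it stands on C2, an atom of N9-C2 and C5-C2, and next to N9, an end of the broken N9-C3.

Right-hand side less left-hand side, taken between the separate, relaxed molecules of the two sides: that is either member's reaction energy; reaction energies are ranked with their signs, the more negative being the lower, and not ranked at 1.0 kcal/mol or less apart; neither the kind of energy nor the medium changes: each number is an electronic reaction energy in the gas phase; reactants and products keep the structures optimised at B3LYP-D3(BJ)/def2-SVP, at whichever level their energy is computed.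

Taken at M06-2X/def2-TZVP, the reaction energy is 33.8 kcal/mol in the pentafluorophenyl member's case and 36.1 kcal/mol in the 2-chlorophenyl member's; the two differ by 2.3 kcal/mol, with the pentafluorophenyl member the lower.

The pentafluorophenyl member's reaction energy at ωB97M-V/def2-TZVP amounts to 33.5 kcal/mol, the 2-chlorophenyl member's to 35.8 kcal/mol; the difference comes to 2.3 kcal/mol, and the lower value belongs to the pentafluorophenyl member.

The 2-chlorophenyl member's reaction energy less the pentafluorophenyl member's equals the energy of an exchange on paper, in which the 2-chlorophenyl member's reaction runs forwards and the pentafluorophenyl member's backwards.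

The shifts from M06-2X/def2-TZVP to ωB97M-V/def2-TZVP are -0.3 kcal/mol (the pentafluorophenyl member) and -0.3 kcal/mol (the 2-chlorophenyl member): the difference stays at +2.3 kcal/mol, the same to the tenth.

Within the class (202 counted pairs from 139 reactions), the median shift of a reaction energy is 0.3 kcal/mol in size, the median change of a difference 0.3 kcal/mol; eight in ten differences change by 0.7 kcal/mol or less; a lower member can be named at M06-2X/def2-TZVP in 144 pairs: at ωB97M-V/def2-TZVP the same member is lower in 136, the other in none, and the call is too close in 8; that count includes this pair.

If the pair is a new one of this class, the difference at ωB97M-V/def2-TZVP can be put equal to the one at M06-2X/def2-TZVP, a rule that is off by 0.7 kcal/mol or less eight times out of ten; the ranking is kept in 136 of 144 ranked pairs; single reaction energies are shifted no more than differences in this class: 0.3 kcal/mol against 0.3 kcal/mol in the median; whether either level is right in itself, these counts do not say.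

The rule holds exactly here: the difference is the same to the tenth at both settings; at M06-2X/def2-TZVP as at ωB97M-V/def2-TZVP, the lower reaction energy belongs to the pentafluorophenyl member.

How often such an estimate holds was counted on some computed cases of the class; for further cases it may hold less often.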